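A: Read the structures as drawn: `COc1c(O)c(c(OC[CH:7]=[CH2:8])[c:5]c1C/C=C/c1ccccc1)OC>>c1cc(ccc1)/C=C/Cc1c(OC)c(O)c(c2[c:5]1[C@@H:7]([CH2:8])CO2)OC`. C5 is a ring carbon with no hydrogen. One neighbouring ring carbon bears the ether oxygen of the allyl group, and the other bears a phenylpropenyl chain. The oxygen reaches C7 through a methylene, and C7 is double-bonded to the terminal C8.

B: Which bonds change?

A: C7-C5 forms and C8-C7 turns into a single bond. In the product C8 is a methylene radical. The change drawn is a closure of a five-membered ring by an aryl radical on an allyl group.

B: What would one expect from the structures alone?

A: The forecaster reasoned that the unpaired electron would sit in an in-plane orbital at C5. It reasoned that this unstabilised radical would be very reactive. The forecaster argued that trading a weak pi bond for a strong sigma bond should make the transition state early. The forecaster assumed that the short tether would force the ether chain to twist. Freezing the rotations of the allyl chain should add a cost in free energy. The forecaster expected C7-C5 to stay long at such an early transition state.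

B: How far apart are C7 and C5 in the transition state?

A: The optimised structure shows a C7-C5 separation of 2.32 Å at the transition state, beside a C8-C7 separation of 1.34 Å in the transition structure. The guess of 2.30 Å for C7-C5 proved 0.02 Å too short.

B: And the alkene bond on either side of that picture?

A: For comparison, the computation returns a C8-C7 separation of 1.32 Å at the start of the path and C8-C7 measuring 1.48 Å at the end of the path. The new ring bond comes to C7-C5 measuring 1.52 Å at the path's product end.

B: How high does the barrier lie?

A: The energies and structures were obtained with OrbMol v2 (a neural network potential). For the energies, counting starts at the reactant-side minimum, in gas-phase free energy (1 atm, 298 K, low modes after Grimme). The calculation arrives at a barrier that comes to 3.6 kcal/mol. The blind guess of 6.5 kcal/mol for the barrier came out 2.9 kcal/mol too high. The barrier rests on one initial conformer.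

B: Where does the product lie?

A: This step carries a -32.8 kcal/mol reaction energy from the first minimum to the last. The potential aims to copy ωB97M-V with def2-TZVPD.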